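Start with the drawing, `C1CC1/[CH:6]=[CH:1]/COC/[CH:7]=[CH:4]/[CH:9]=[CH2:8]`. C6 carries a cyclopropyl group and is double-bonded to C1. C1 carries a methylene group that leads through an ether oxygen and a second methylene group to C7. C7 is one end of a diene that runs through C4 and C9 to the unsubstituted methylene end C8. Diene and alkene thus hang on one chain, with three atoms between C1 and C7.

In the product, `C1CC1[C@@H:6]1[CH2:8][CH:9]=[CH:4][C@H:7]2COC[C@H:1]21`, the bond C8-C6 forms and the bond C7-C1 forms. C9-C4 rises to a double bond. C8-C9 drops to a single bond, C4-C7 drops to a single bond, and C6-C1 drops to a single bond. The drawn product has a cyclohexene fused to a five-membered ring that holds the oxygen, and the cyclopropyl group stays on C6. The shape of the transition state is cis.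

What would one expect from these structures alone? The forecaster reasoned that neither the diene nor the alkene has a group that would push the cycloaddition along. It expected the barrier of an ordinary thermal cycloaddition, which the tether should bring down somewhat. On the sequence, the forecaster argued that the short tether would bring C7 and C1 close, so that C7-C1 should change before C8-C6. The forecaster thought that the cyclopropyl group on C6 could let C8-C6 wait. The forecaster pictured both new bonds as partly made at one saddle point, so it expected a central transition state and a path in a single stage.

Now the computed path, from the reactant end onward. Two conventions come in here. On the energies: unless something else is named, an energy here is an electronic energy at B3LYP-D3(BJ)/def2-SVP in the gas phase, and a barrier is counted from the minimum at the reactant end of the path. On the bonds: the bond orders are of Wiberg's kind, in the IAO basis and the charges are IAO charges.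

The thing to look at near the start is the pair of gaps that have to close, one between C8 and C6 and one between C7 and C1. 1% into the stretch of the path in which the bonds change, the electronic energy at B3LYP-D3(BJ)/def2-SVP in the gas phase stands at 11.1 kcal/mol above the minimum at the reactant end of the path; C8-C6 is 2.76 Å long (bond order 0.06), C7-C1 is 2.65 Å long (0.05).

Next comes the top of the profile and its place on the path. The calculation finds that the transition state lies at 45% of the stretch of the path in which the bonds change. About that location, the blind forecast that the transition state would be central does not hold: judged by how far the bond changes have come, the transition state is early. The height of the climb is a barrier in electronic energy above the minimum at the reactant end of the path at B3LYP-D3(BJ)/def2-SVP in the gas phase that comes to 21.3 kcal/mol. Single points on the same geometries give a barrier in electronic energy above the minimum at the reactant end of the path at ωB97M-V/def2-TZVP//B3LYP-D3(BJ)/def2-SVP in the gas phase that comes to 25.6 kcal/mol. The blind forecast of 24.0 kcal/mol for the barrier in electronic energy above the minimum at the reactant end of the path at B3LYP-D3(BJ)/def2-SVP in the gas phase came out 2.7 kcal/mol too high.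

Which of the two new bonds goes ahead of the other? In the computed structure of the saddle point, C8-C6 and C7-C1 are about equally far along at the transition state. As for the sequence over the whole path, the blind forecast that C7-C1 would change before C8-C6 along the path does not hold: along the path C8-C6 and C7-C1 change together. Regarding the number of stages, the forecast that the path would run in one stage holds: the path has a single stage.

What remains is the product end, where the same two contacts are worth reading again alongside the energy. 96% into the stretch of the path in which the bonds change, the electronic energy at B3LYP-D3(BJ)/def2-SVP in the gas phase stands at 18.3 kcal/mol below the minimum at the reactant end of the path; C8-C6 is 1.68 Å long (bond order 0.93), C7-C1 is 1.71 Å long (0.91).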